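`C/[CH:3]=[CH:1]/[CH:7]=[CH:5]/CO.NC(=O)[CH:8]=[CH2:9]`

Question: what number is "the barrier" of the step below, and how does that number depend on the kind of energy and on the level of theory?

The ring in which the bonds change has six atoms, C3, C1, C7, C5, C9 and C8, in the reaction `C/[CH:3]=[CH:1]/[CH:7]=[CH:5]/CO.NC(=O)[CH:8]=[CH2:9]>>C[C@H:3]1[CH:1]=[CH:7][C@@H:5](CO)[CH2:9][C@@H:8]1C(N)=O`. The step drawn here, read from left to right, is a Diels-Alder reaction. C3 carries a methyl group, C5 a hydroxymethyl group and C8 the carbamoyl group, while C9 is a methylene end. Two bonds form, C3-C8 and C5-C9. C1-C7 rises to a double bond, and C3-C1, C7-C5 and C8-C9 each drop to a single bond. The transition state in the calculation is exo, with the amide carbonyl group s-cis to the reacting C8-C9 double bond.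

How high does this saddle point stand above the separated molecules? What becomes of that height when other kinds of energy replace the electronic energy? And what do other levels of theory give on the same structures?

To answer in numbers, energies are given in electronic energy at ωB97M-V/def2-TZVP//B3LYP-D3(BJ)/def2-SVP in the gas phase and a barrier is counted from the separated molecules, unless something else is named. On that footing the step has a barrier of 16.6 kcal/mol above the separated molecules, in electronic energy at ωB97M-V/def2-TZVP//B3LYP-D3(BJ)/def2-SVP in the gas phase.

Zero-point energy is the vibrational energy that a molecule possesses even in its lowest vibrational state. Including that term, the calculation arrives at a barrier of 18.8 kcal/mol above the separated molecules, in electronic energy with zero-point energy at ωB97M-V/def2-TZVP//B3LYP-D3(BJ)/def2-SVP in the gas phase. Enthalpy comes next, with a barrier of 17.7 kcal/mol above the separated molecules, in enthalpy at ωB97M-V/def2-TZVP//B3LYP-D3(BJ)/def2-SVP in the gas phase. The step in harmonic free energy shows a barrier of 32.4 kcal/mol above the separated molecules, in free energy (harmonic, 1 atm) at ωB97M-V/def2-TZVP//B3LYP-D3(BJ)/def2-SVP in the gas phase. Treating the low modes after Grimme gives a barrier of 33.0 kcal/mol above the separated molecules, in free energy (low modes after Grimme, 1 atm) at ωB97M-V/def2-TZVP//B3LYP-D3(BJ)/def2-SVP in the gas phase. A change of standard state brings the harmonic treatment to a barrier of 30.6 kcal/mol above the separated molecules, in free energy (harmonic, 1 M) at ωB97M-V/def2-TZVP//B3LYP-D3(BJ)/def2-SVP in the gas phase. With the low modes after Grimme and that same standard state, the step has a barrier of 31.1 kcal/mol above the separated molecules, in free energy (low modes after Grimme, 1 M) at ωB97M-V/def2-TZVP//B3LYP-D3(BJ)/def2-SVP in the gas phase.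

What, then, do the other levels of theory give? Level after level on the same structures (the saddle point and the minima on both sides, from B3LYP-D3(BJ)/def2-SVP), the barrier in electronic energy above the separated molecules in the gas phase reads 8.9 kcal/mol at B3LYP-D3(BJ)/def2-SVP, 20.5 kcal/mol at B3LYP/6-31G(d), 17.6 kcal/mol at ωB97X-D/def2-TZVP and 16.6 kcal/mol at ωB97M-V/def2-TZVP. Taking the level of the geometries as reference, set against B3LYP-D3(BJ)/def2-SVP, B3LYP/6-31G(d)//B3LYP-D3(BJ)/def2-SVP raises the barrier, counted from the separated molecules, by 11.6 kcal/mol; both barriers are in electronic energy in the gas phase. With the same reference, set against B3LYP-D3(BJ)/def2-SVP, ωB97X-D/def2-TZVP//B3LYP-D3(BJ)/def2-SVP raises the barrier, counted from the separated molecules, by 8.7 kcal/mol; both barriers are in electronic energy in the gas phase.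

Where does the step lead? The path shows a -31.4 kcal/mol reaction energy between the minima at the two ends of the path, in electronic energy at B3LYP-D3(BJ)/def2-SVP in the gas phase. The step ends with a -37.7 kcal/mol reaction energy between the minima at the two ends of the path, in electronic energy at ωB97M-V/def2-TZVP//B3LYP-D3(BJ)/def2-SVP in the gas phase.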